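In the diazo compound `CC(=O)[C:5](C)=[N+:6]=[N-:1]`, C5 carries a methyl group and an acetyl group, so a carbonyl carbon stands directly next to this reacting atom. C5 is doubly bonded to N6, which bears a formal positive charge, and N6 is doubly bonded to the terminal N1, which bears a formal negative charge. In the thiocarbonyl compound `COC[C:9](C)=[S:7]`, C9 carries a methyl group and a methoxymethyl group and is doubly bonded to S7. The step as drawn is `CC(=O)[C:5](C)=[N+:6]=[N-:1].COC[C:9](C)=[S:7]>>COC[C@@:9]1(C)[N:1]=[N:6][C@@:5](C)(C(C)=O)[S:7]1`. As drawn, from left to right, this step is a 1,3-dipolar cycloaddition of a diazo compound to a thiocarbonyl group. Two bonds form: C5-S7 and N1-C9. C5-N6 drops to a single bond. S7-C9 also drops to a single bond. The drawn product holds a ring of five atoms, C5, N6, N1, C9 and S7, and C5 and C9 each carry four substituents, with no hydrogen among them.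

The saddle point and the minima on both sides were optimised at B3LYP-D3(BJ)/def2-SVP. At this saddle point the reacting atoms form a ring of five atoms, and the structure is s-cis: the oxygen of the carbonyl group on C5 stands on the same side of its bond to C5 as the double bond C5-N6. How high is the barrier to this saddle point, what is the reaction energy, and by how much do these numbers differ from one level to another? Energies are given in electronic energy at B3LYP-D3(BJ)/def2-SVP in the gas phase and a barrier is counted from the separated molecules, unless something else is named. For the optimised structures the calculation gives a 3.5 kcal/mol barrier above the separated molecules, in electronic energy at B3LYP-D3(BJ)/def2-SVP in the gas phase. Between the two sides lies a reaction energy of -25.7 kcal/mol between the separate, relaxed molecules of the two sides, in electronic energy at B3LYP-D3(BJ)/def2-SVP in the gas phase.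

Each further level is a single point on the optimised structures. The next level is B3LYP/def2-SVP, with the same basis set. There the step has a 13.4 kcal/mol barrier above the separated molecules, in electronic energy at B3LYP/def2-SVP//B3LYP-D3(BJ)/def2-SVP in the gas phase. The two sides are separated by a reaction energy of -16.0 kcal/mol between the separate, relaxed molecules of the two sides, in electronic energy at B3LYP/def2-SVP//B3LYP-D3(BJ)/def2-SVP in the gas phase. Going from B3LYP-D3(BJ)/def2-SVP to B3LYP/def2-SVP//B3LYP-D3(BJ)/def2-SVP, in electronic energy in the gas phase, raises the barrier, counted from the separated molecules, by 9.9 kcal/mol.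

Two further levels keep the functional of the optimisation and replace the basis set. One of them brings a 4.2 kcal/mol barrier above the separated molecules, in electronic energy at B3LYP-D3(BJ)/6-31G(d)//B3LYP-D3(BJ)/def2-SVP in the gas phase. For the two sides it brings a reaction energy of -26.2 kcal/mol between the separate, relaxed molecules of the two sides, in electronic energy at B3LYP-D3(BJ)/6-31G(d)//B3LYP-D3(BJ)/def2-SVP in the gas phase. Going from B3LYP-D3(BJ)/def2-SVP to B3LYP-D3(BJ)/6-31G(d)//B3LYP-D3(BJ)/def2-SVP, in electronic energy in the gas phase, moves the barrier, counted from the separated molecules, by 0.7 kcal/mol: the two values count as about the same. The other brings a 7.4 kcal/mol barrier above the separated molecules, in electronic energy at B3LYP-D3(BJ)/def2-TZVP//B3LYP-D3(BJ)/def2-SVP in the gas phase. Its counterpart for the two sides is a reaction energy of -20.4 kcal/mol between the separate, relaxed molecules of the two sides, in electronic energy at B3LYP-D3(BJ)/def2-TZVP//B3LYP-D3(BJ)/def2-SVP in the gas phase. Going from B3LYP-D3(BJ)/def2-SVP to B3LYP-D3(BJ)/def2-TZVP//B3LYP-D3(BJ)/def2-SVP, in electronic energy in the gas phase, raises the barrier, counted from the separated molecules, by 3.9 kcal/mol.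

The last single point replaces functional and basis set at once. It comes with a 6.0 kcal/mol barrier above the separated molecules, in electronic energy at M06-2X/6-311+G(d,p)//B3LYP-D3(BJ)/def2-SVP in the gas phase. Beside this barrier stands a reaction energy of -29.9 kcal/mol between the separate, relaxed molecules of the two sides, in electronic energy at M06-2X/6-311+G(d,p)//B3LYP-D3(BJ)/def2-SVP in the gas phase. Going from B3LYP-D3(BJ)/def2-SVP to M06-2X/6-311+G(d,p)//B3LYP-D3(BJ)/def2-SVP, in electronic energy in the gas phase, raises the barrier, counted from the separated molecules, by 2.5 kcal/mol.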